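On the left of `CCOC(=O)[C@@:2]1(C(F)(F)F)[CH2:7][C:1](=O)[O:6]1>>CCOC(=O)[C:2](C(F)(F)F)=[CH2:7].O=[C:1]=[O:6]`, the ring carbon C2 carries an ethyl ester group and a trifluoromethyl group, and its ring neighbour C7 is a methylene with two hydrogens. As drawn, from left to right, this step is a loss of carbon dioxide from a beta-lactone ([2+2] cycloreversion to an alkene). The reactant `CCOC(=O)[C@@:2]1(C(F)(F)F)[CH2:7][C:1](=O)[O:6]1` is a single molecule with a four-membered ring of three carbons and one oxygen. In that ring, O6 links C2 to the carbonyl carbon C1, and C1 is bonded to C7 as well. C1 also carries a carbonyl oxygen outside the ring, and neither C1 nor C2 has a hydrogen. The drawing marks C2 as a stereocentre. The right side has two molecules. One is `[CH2:7]=[C:2](C(=O)OCC)C(F)(F)F`, an alkene with a terminal methylene at C7, and it has no stereocentre. The other is `O=[C:1]=[O:6]`, carbon dioxide, built from C1, O6 and the former carbonyl oxygen. Two ring bonds are gone on the product side: C7-C1 breaks, joining the methylene to the carbonyl carbon, and C2-O6 breaks, joining the doubly substituted carbon to the ring oxygen. No two atoms that were apart on the left become bonded. Instead, C7-C2 rises to a double bond, and O6-C1 rises to a double bond. The geometries, the harmonic frequencies and the energies all come from one level, B3LYP-D3(BJ)/def2-SVP in the gas phase; throughout this class one molecule becomes two; each reaction energy is the difference between the separate, relaxed molecules of the two sides: what the product side has, less what the reactant side has; free energies are for ideal gases at 298.15 K, each species at 1 atm. The electronic reaction energy of this step, -14.4 kcal/mol, becomes -27.0 kcal/mol in free energy: the correction amounts to -12.6 kcal/mol. By itself the entropy term is -11.2 kcal/mol: each of the two products has translation and rotation of its own, where the one reactant had a single share; the remaining -1.4 kcal/mol of the correction comes from zero-point energy and thermal enthalpy. For the 8,144 computed steps of whatever class in which one molecule becomes two, the largest with 24 non-hydrogen atoms, the correction has a median of -15.1 kcal/mol, and four in five lie between -17.1 kcal/mol and -13.3 kcal/mol; for a similar step of a class not counted here: take 15.1 kcal/mol off its electronic reaction energy; margin 2.0 kcal/mol. The margin is too narrow for some kinds of splitting, though, which take off about 18 kcal/mol. In this class by itself 172 steps are counted: a median correction of -13.4 kcal/mol, with four in five from -14.3 kcal/mol to -13.1 kcal/mol; this step's own correction lies over that range. The class's rule gives a further step's reaction energy in free energy as its electronic reaction energy less 13.4 kcal/mol, give or take 0.9 kcal/mol (how far that range reaches from its median); neither margin says how accurate a reaction energy is at this level: each measures the spread of the correction. The coarser rule, worked on this step, gives -29.5 kcal/mol where the calculation has -27.0 kcal/mol: 2.5 kcal/mol apart, outside the coarser rule's margin of 2.0 kcal/mol. With the class's median instead, -14.4 kcal/mol less 13.4 kcal/mol makes -27.8 kcal/mol, 0.8 kcal/mol away from the computed -27.0 kcal/mol, inside the class's margin of 0.9 kcal/mol; on this step the class's rule is the closer of the two; since the class's margin is the longer side of the class's range, a step beyond the end nearer the median can still lie inside that margin.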